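In the reactant `N#C[C:2]1=[C:7]([N+](=O)[O-])[C@H:8]2[CH:3]=[CH:5][C@@H:1]1O2`, a cyano group sits on C2 and a nitro group on C7, and C2-C7 is a double bond; C2 is bonded to C1, and C7 to C8. The reaction as drawn, with labels on the reacting atoms, is `N#C[C:2]1=[C:7]([N+](=O)[O-])[C@@H:8]2O[C@H:1]1[CH:5]=[CH:3]2>>N#C[C:2]#[C:7][N+](=O)[O-].o1[cH:8][cH:3][cH:5][cH:1]1`. The step drawn here, read from left to right, is a retro-Diels-Alder loss of an alkyne from a 7-oxanorbornadiene to a furan. C1 and C8 each carry one hydrogen and are the two bridgehead carbons of the bicyclic reactant. Three bridges link them: a single oxygen atom, the substituted pair C2 and C7, and the pair C5 and C3, which each carry one hydrogen and share the double bond C3-C5. The product side holds two separate molecules. One is the alkyne `N#C[C:2]#[C:7][N+](=O)[O-]`, made up of C2, C7 and their two groups. The other is the furan `[cH:5]1[cH:3][cH:8]o[cH:1]1`, a five-membered ring of the oxygen atom, C8, C3, C5 and C1. Two bonds break: C8-C7 and C1-C2. No pair of atoms unbonded in the reactant is bonded in the products. C2-C7 rises to a triple bond. C8-C3 and C5-C1 each rise to a double bond, and C3-C5 drops to a single bond. Both levels are run on one set of geometries, from B3LYP-D3(BJ)/def2-SVP; electronic energies in the gas phase are used throughout; by reaction energy is meant the difference between the separate, relaxed molecules of the two sides. This step's reaction energy reads 21.5 kcal/mol at B3LYP/def2-SVP and 29.2 kcal/mol at B3LYP-D3(BJ)/def2-SVP, a shift of +7.7 kcal/mol. Over 242 counted steps of this class, the median shift is +7.0 kcal/mol and eight of ten fall between +5.5 kcal/mol and +10.2 kcal/mol; this step, one of those counted, lies inside that span. As to a further step of the class, its reaction energy at B3LYP/def2-SVP plus 7.0 kcal/mol stands for the one at B3LYP-D3(BJ)/def2-SVP, with a margin of 3.2 kcal/mol (how far the span above reaches from its median); the margin is on the shift between the two levels alone, not on how accurate either level is. Applied to this step, the rule turns 21.5 kcal/mol into 28.5 kcal/mol (plus 7.0 kcal/mol); the value computed at B3LYP-D3(BJ)/def2-SVP is 29.2 kcal/mol; 0.7 kcal/mol apart, inside the margin.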